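The reactant `C[c:2]1[cH:9][c:1](=O)[c:5]1=O` is a four-membered carbon ring. C2 carries a methyl group, C9 carries a hydrogen, and the two neighbouring ring atoms C1 and C5 each carry a carbonyl oxygen. With labels on the ring atoms the step is `C[c:2]1[cH:9][c:1](=O)[c:5]1=O>>C[C:2]([CH:9]=[C:1]=O)=[C:5]=O`. In the product `C[C:2](=[C:5]=O)[CH:9]=[C:1]=O` the ring is open and the chain runs C5, C2, C9, C1. Each end of that chain is a carbon that holds its oxygen by one double bond and its chain neighbour by another. Reading the two drawings side by side gives the bond changes. C5-C1, the bond between the two carbonyl carbons, breaks. C5-C2 rises to a double bond, C2-C9 drops to a single bond, and C1-C9 rises to a double bond. No atom leaves the molecule and no hydrogen shifts; the methyl group stays on C2 throughout. At the saddle point the reacting atoms form a ring of four atoms, namely C1, C5, C2 and C9.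

The saddle point and the minima on both sides of it were optimised at B3LYP-D3(BJ)/def2-SVP; every other level enters as a single point on those geometries. How high is the barrier to opening the ring, and what does each of the other levels give for it? How does the open chain stand in energy against the closed ring? By how much does each level differ from the geometry's own?

A convention comes before the energies: what follows is electronic energy at B3LYP-D3(BJ)/def2-SVP in the gas phase wherever nothing else is named, with each barrier counted from the minimum at the reactant end of the path. For the ring opening, on the geometries optimised at B3LYP-D3(BJ)/def2-SVP, the saddle point's and those of the minima on both sides, the barrier in electronic energy above the minimum at the reactant end of the path in the gas phase comes to 31.5 kcal/mol at B3LYP-D3(BJ)/def2-SVP, 31.8 kcal/mol at B3LYP/def2-SVP, 34.5 kcal/mol at M06-2X/def2-TZVP and 35.3 kcal/mol at ωB97M-V/def2-TZVP.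

The energy of the step is taken next, in the same order of levels. The geometry's own level yields a reaction energy in electronic energy between the minima at the two ends of the path at B3LYP-D3(BJ)/def2-SVP in the gas phase that comes to 7.0 kcal/mol. The single point omitting the dispersion term has a reaction energy in electronic energy between the minima at the two ends of the path at B3LYP/def2-SVP//B3LYP-D3(BJ)/def2-SVP in the gas phase that comes to 7.0 kcal/mol. Next stands a reaction energy in electronic energy between the minima at the two ends of the path at M06-2X/def2-TZVP//B3LYP-D3(BJ)/def2-SVP in the gas phase that comes to 5.0 kcal/mol. The fourth entry is a reaction energy in electronic energy between the minima at the two ends of the path at ωB97M-V/def2-TZVP//B3LYP-D3(BJ)/def2-SVP in the gas phase that comes to 7.6 kcal/mol.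

The shifts of the barrier remain. Set against B3LYP-D3(BJ)/def2-SVP, B3LYP/def2-SVP//B3LYP-D3(BJ)/def2-SVP moves the barrier, counted from the minimum at the reactant end of the path, by 0.2 kcal/mol, which counts as about the same, both in electronic energy in the gas phase. Set against B3LYP-D3(BJ)/def2-SVP, M06-2X/def2-TZVP//B3LYP-D3(BJ)/def2-SVP raises the barrier, counted from the minimum at the reactant end of the path, by 2.9 kcal/mol, both in electronic energy in the gas phase. Set against B3LYP-D3(BJ)/def2-SVP, ωB97M-V/def2-TZVP//B3LYP-D3(BJ)/def2-SVP raises the barrier, counted from the minimum at the reactant end of the path, by 3.8 kcal/mol, both in electronic energy in the gas phase.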